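`FC(F)(F)c1ccc([C:1]2=[CH:7][C@H:9]3O[C@@H:4]2[CH:8]=[CH:2]3)cc1`

Apart from hydrogens, the reacting skeleton carries a single substituent: an aryl group on C1, a benzene ring with a trifluoromethyl group para to its point of attachment. The reaction as drawn is `FC(F)(F)c1ccc([C:1]2=[CH:7][C@H:9]3O[C@@H:4]2[CH:8]=[CH:2]3)cc1>>FC(F)(F)c1ccc(-[c:1]2[cH:7][cH:9]o[cH:4]2)cc1.[CH:2]#[CH:8]`. The step drawn here, read from left to right, is a retro-Diels-Alder loss of an alkyne from a 7-oxanorbornadiene to a furan. The reactant is a bicycle with two bridgehead carbons, C4 and C9, each bearing one hydrogen. Three bridges link them: the oxygen atom, the alkene unit C1-C7 and the alkene unit C8-C2. C1 is bonded directly to bridgehead C4, so the aryl group stands next to C4, one of the atoms that loses a bond. C7 bears one hydrogen and is bonded to the other bridgehead, C9. On the remaining bridge, C8 is bonded to C4 and C2 to C9, and each of these two carbons bears one hydrogen and no other group. Two bonds break: C9-C2 and C4-C8. Both are single bonds from a bridgehead carbon to the unsubstituted bridge. Their loss releases that bridge as acetylene, a molecule with two carbons and two hydrogens. C8-C2, a double bond in the reactant, is the triple bond of this small product. The remaining skeleton is a furan, with the oxygen and four carbons in one five-membered ring. In a drawing of that ring with localised bonds, C9-C7 rises to a double bond and C1-C4 rises to a double bond, while C7-C1 drops to a single bond. The oxygen stays bonded to the same two carbons in the product as in the reactant, and these are C4 and C9, each still with its hydrogen. C1 and C7 are the two furan carbons that are one atom removed from the oxygen, and C1 keeps the aryl group. The benzene ring and the trifluoromethyl group come through unchanged, and the product is thus a furan with the aryl group on a carbon beside C4. How far a bond has come means the share that it has made of its change in Wiberg bond order between the path's two ends; energies are electronic, at B3LYP-D3(BJ)/def2-SVP, in the gas phase, counted from the minimum at the reactant end of the path. 36.8 kcal/mol is the barrier, +10.6 kcal/mol the reaction energy. At the saddle point C9-C2 measures 2.23 Å (bond order 0.36) and C4-C8 measures 2.09 Å (bond order 0.42). 60%: so far, on the mean, the two breaking bonds have come at the saddle point; over 90 steps of the class, computed alike, the median is 60%, and the middle eight tenths run from 59% to 62%: this step lies at that median. Up to a reaction energy of +11.2 kcal/mol, their median, these steps make up the less uphill half, with saddle points at a median of 60%; the other half at 61%: within a point of each other: in this class the two halves do not part; this step is of the less uphill half. Three classes computed alike, in the order of their median reaction energies, each with that median and with the median of how far the bonds have come at its saddle points: a diimide reduction of an alkene, 222 steps: -71.4 kcal/mol, 21%; a [2+2] cycloaddition of a ketene with a carbonyl compound to a beta-lactone, 342 steps: -30.7 kcal/mol, 34%; this step's class, 90 steps: +11.2 kcal/mol, 60%. In this step's class the bonds have come within 2 points of the class's median in eight of ten or more of the steps: so much to allow for on a next step of the class.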